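Begin with the ring of atoms in which the bonds change, and take it from the drawing: `Cc1ccc([C@H:9]([CH2:2][CH:6]=[CH2:5])[CH:7]=[CH2:4])cc1>>Cc1ccc(/[CH:9]=[CH:7]\[CH2:4][CH2:5][CH:6]=[CH2:2])cc1`. What has to be known about that ring? Its members, to start with. Six atoms close it, running C9, C2, C6, C5, C4, C7 and back to C9. Which bonds are at stake? C5-C4 forms and C2-C9 breaks. C6-C2 rises to a double bond, and C9-C7 rises to a double bond. C5-C6 drops to a single bond, and C7-C4 drops to a single bond. The benzene ring with its methyl group stays on C9 throughout. The drawing also gives the step its name. As drawn, from left to right, this step is a Cope rearrangement. At the saddle point the calculation finds this ring in a chair.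

A sceptic now asks what "the barrier" of this step means. One saddle point stands between these two structures, yet a number for it needs three answers. From which minimum is the climb counted? With which level of theory is the energy taken? Does a surrounding medium move it?

Terms come first: the setting, unless another is named: electronic energy, ωB97M-V/def2-TZVP//B3LYP-D3(BJ)/def2-SVP, the gas phase, with a barrier measured from the reactant at its lowest located minimum. In those terms the calculation arrives at a barrier that comes to 39.5 kcal/mol above the reactant at its lowest located minimum, in electronic energy at ωB97M-V/def2-TZVP//B3LYP-D3(BJ)/def2-SVP in the gas phase. The minimum at the reactant end of the path is a starting point of its own, and for the same saddle point the count from there is a barrier that comes to 38.6 kcal/mol above the minimum at the reactant end of the path, in electronic energy at ωB97M-V/def2-TZVP//B3LYP-D3(BJ)/def2-SVP in the gas phase.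

Now hold the structures still and ask what the level contributes. One set of structures, the saddle point and the minima on both sides as optimised at B3LYP-D3(BJ)/def2-SVP, gives a barrier in electronic energy above the reactant at its lowest located minimum in the gas phase of 31.7 kcal/mol at B3LYP-D3(BJ)/def2-SVP, 34.7 kcal/mol at B3LYP/6-31G(d), 31.1 kcal/mol at B3LYP-D3(BJ)/6-31G(d), 36.6 kcal/mol at M06-2X/6-311+G(d,p) and 39.5 kcal/mol at ωB97M-V/def2-TZVP. What does each change amount to, held against the level of the geometries? In electronic energy in the gas phase, the change from B3LYP-D3(BJ)/def2-SVP to B3LYP/6-31G(d)//B3LYP-D3(BJ)/def2-SVP raises the barrier, counted from the reactant at its lowest located minimum, by 3.0 kcal/mol. Next, in electronic energy in the gas phase, the change from B3LYP-D3(BJ)/def2-SVP to B3LYP-D3(BJ)/6-31G(d)//B3LYP-D3(BJ)/def2-SVP moves the barrier, counted from the reactant at its lowest located minimum, by 0.6 kcal/mol: the two values count as about the same. Then, in electronic energy in the gas phase, the change from B3LYP-D3(BJ)/def2-SVP to M06-2X/6-311+G(d,p)//B3LYP-D3(BJ)/def2-SVP raises the barrier, counted from the reactant at its lowest located minimum, by 4.9 kcal/mol.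

Last comes the medium, with two solvents and two continuum models for each. The barrier, counted from the reactant at its lowest located minimum, moves by 0.2 kcal/mol on the way from the gas phase into a conductor-like polarizable continuum model of acetonitrile, at B3LYP-D3(BJ)/def2-SVP, in electronic energy: the two values count as about the same. Likewise, the barrier, counted from the reactant at its lowest located minimum, moves by 0.3 kcal/mol on the way from the gas phase into the SMD (solvation model based on density) continuum model of acetonitrile, at B3LYP-D3(BJ)/def2-SVP, in electronic energy: the two values count as about the same. For the second solvent, the barrier, counted from the reactant at its lowest located minimum, moves by 0.1 kcal/mol on the way from the gas phase into a conductor-like polarizable continuum model of toluene, at B3LYP-D3(BJ)/def2-SVP, in electronic energy: the two values count as about the same. Its other model completes the check: the barrier, counted from the reactant at its lowest located minimum, moves by 0.4 kcal/mol on the way from the gas phase into the SMD (solvation model based on density) continuum model of toluene, at B3LYP-D3(BJ)/def2-SVP, in electronic energy: the two values count as about the same.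

Where does the step lead, once the saddle point is passed? The step ends with a reaction energy that comes to -2.4 kcal/mol between the minima at the two ends of the path, in electronic energy at ωB97M-V/def2-TZVP//B3LYP-D3(BJ)/def2-SVP in the gas phase. The calculation also has a reaction energy that comes to -3.8 kcal/mol between the minima at the two ends of the path, in electronic energy at B3LYP-D3(BJ)/def2-SVP in the gas phase.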